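`c1cc(cc(c1Cl)Cl)[C@@H](O)[c:7]1[cH:6][c:1]([cH:4][c:5](-c2c(onc2C)C)[cH:9]1)[O:2][CH2:8][CH:12]=[CH2:10]`

How high is the barrier of the step drawn below, and how long are C10-C6 and C8-O2 at its transition state?

The forecaster could see the structures of `c1cc(cc(c1Cl)Cl)[C@@H](O)[c:7]1[cH:6][c:1]([cH:4][c:5](-c2c(onc2C)C)[cH:9]1)[O:2][CH2:8][CH:12]=[CH2:10]>>[C@@H]([C:7]1[C@@H:6]([CH2:10][CH:12]=[CH2:8])[C:1](=[O:2])[CH:4]=[C:5](c2c(noc2C)C)[CH:9]=1)(O)c1ccc(c(c1)Cl)Cl` and the bonds that change, and it could see no number of the calculation.

The step is a Claisen shift of an allyl aryl ether.

In the reactant, O2 links C1 of the ring to the allyl group through C8, with C12 and C10 as its alkene carbons. C6 is the ring carbon between C1 and C7. C7 bears the carbinol with the dichlorophenyl ring, and C5 carries the dimethylisoxazole ring. In the product, C10-C6 is a new bond and C8-O2 is lost. O2-C1 rises to a double bond, C12-C8 becomes double, and C10-C12 becomes single. C6 then bears a hydrogen and the allyl group, bound through C10.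

The forecaster reasoned that the main cost would be the ring giving up its closed conjugation at the transition state. The forecaster thought the dienone product would lie uphill or close to thermoneutral, and that this would add to the barrier. The forecaster judged that the groups on C7 and C5 would shift the barrier only slightly. The forecaster reasoned that the ring would resist giving up its conjugation, so the forming C10-C6 bond should be long at the transition state. It expected C8-O2 to be strongly stretched there.

Now the calculation. The energies and coordinates stem from a neural network potential, OrbMol v2. Counting starts at the minimum at the start of the path, with gas-phase electronic energy, unless noted.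

Next comes the height of the step. The calculation yields a barrier that comes to 37.2 kcal/mol. The blind guess of 37.0 kcal/mol for the barrier was 0.2 kcal/mol too low. The path was followed from a single starting conformer.

The answer turns to the bond that breaks. The ether link spans a C8-O2 distance of 1.42 Å at the reactant end and a C8-O2 distance of 2.05 Å at the transition state. The guess of 2.15 Å for C8-O2 came out 0.10 Å too long.

The other atoms of the step come next. GFN2-xTB provided the bond orders, of Wiberg's kind. Within the allyl unit the saddle point shows a bond order of 1.48 for C12-C8 at the saddle and a bond order of 1.45 for C10-C12. Between the oxygen and its ring carbon stands a bond order of 1.42 for O2-C1, and the link to the allyl group carries a bond order of 0.33 for C8-O2. Around the attacked ring carbon and the carbonyl carbon there are a bond order of 1.20 for C1-C6, a bond order of 1.23 for C7-C6 and a bond order of 1.20 for C1-C4. Further round the ring the saddle point has a bond order of 1.54 for C4-C5, a bond order of 1.24 for C5-C9 and a bond order of 1.58 for C9-C7.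

Last comes the new bond, which has a bond order of 0.36 for C10-C6. The calculation places it at a C10-C6 distance of 1.56 Å at the product end of the path and a C10-C6 distance of 2.14 Å in the transition state. The forecast of 2.35 Å for C10-C6 came out 0.21 Å too long. The potential stands in for ωB97M-V/def2-TZVPD. A correction fitted to DFT on steps of this kind lowered the energy of the saddle point by three tenths of a kcal/mol.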